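In `FC(F)(F)O/[CH:5]=[CH:8]/[CH:2]=[CH:3]/CCCC[CH:7]=[CH2:4]>>FC(F)(F)O[C@H:5]1[CH2:4][C@H:7]2CCCC[C@H:3]2[CH:2]=[CH:8]1`, a trifluoromethoxy group sits on C5, and C5 is one end of a diene that runs C5, C8, C2, C3. The inner carbons of the diene, C8 and C2, each carry one hydrogen. At the other end of the diene, C3 bears a tether of four methylene groups. That tether ends at C7, and C7 is double-bonded to the methylene end C4. Diene and terminal double bond are therefore parts of one molecule.

Which carbons can be joined? C3 and C7 stand at the two ends of the tether, so a bond between them closes a ring of six atoms: C3, the four methylene carbons and C7. The other two free ends are C5 and C4. The new bonds are C3-C7 and C5-C4.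

What becomes of the double bonds? C2-C8 rises to a double bond. C3-C2 drops to a single bond, C8-C5 drops to a single bond, and C7-C4 drops to a single bond. Two bonds form, none breaks, and no hydrogen changes its carbon.

What does the product look like? It has two six-membered rings that share one bond. The shared bond is C3-C7. One ring holds the tether, and the other runs C5, C4, C7, C3, C2, C8 and contains the remaining double bond. The trifluoromethoxy group stays on C5, which now stands between the methylene carbon C4 and the double-bonded carbon C8. C3, C5 and C7 each carry one hydrogen and are drawn with a defined configuration.

What does it cost to reach the saddle point between these two structures?

Energies are electronic, at B3LYP-D3(BJ)/def2-SVP; the barrier is counted from the minimum at the reactant end of the path; each number in a solvent rests on single points at the gas-phase geometries and is set against the gas phase; 0.5 kcal/mol or less counts as about the same. For the closure of both new bonds, the calculation finds a barrier of 14.0 kcal/mol in the gas phase.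

In acetonitrile the conductor-like model raises the barrier by 0.3 kcal/mol and SMD lowers it by 0.1 kcal/mol: both count as about the same as in the gas phase. In toluene the conductor-like model raises the barrier by 0.2 kcal/mol and SMD raises it by 0.1 kcal/mol: both count as about the same as in the gas phase. Acetonitrile and toluene leave the barrier about where the other does, 0.1 kcal/mol apart, both in the conductor-like model.

By charge is meant the IAO charge. The labelled atoms are the six carbons C5, C8, C2, C3, C7 and C4 as drawn, and at them C3-C7 and C5-C4 form, C2-C8 rises to a double bond, and C3-C2, C8-C5 and C7-C4 drop to single bonds. Signs aside, the labelled atoms bear about as much charge at the transition state as at the reactant end of the path. In every 100 steps computed alike whose labelled atoms bear about as much charge, signs aside, at the transition state, acetonitrile in the conductor-like model lowers the barrier in 46, raises it in 18 and leaves it about the same in 36: this step belongs to the 36 with about the same barrier; in SMD acetonitrile leaves this step's barrier about the same.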